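Question: which bonds are made and broken in the step `CC(=O)[N-:7][N+:8](C)=[CH2:2].C[C:4]#[C:1]CO>>CC(=O)[N:7]1[N:8](C)[CH2:2][C:4](C)=[C:1]1CO`, and where does this step stand in its class?

As drawn, from left to right, this step is a 1,3-dipolar cycloaddition of an azomethine imine to an alkyne.

Two bonds have to be made, C2-C4 and N7-C1. No atom leaves either partner, and no bond breaks outright. C2-N8 drops to a single bond, and C4-C1 goes from the triple bond of the alkyne to a double bond. The left side holds two molecules. In the azomethine imine, N8 carries a formal positive charge, a methyl group and the double bond to the methylene carbon C2, while its neighbour N7 carries a formal negative charge and an acetyl group. The other molecule is an alkyne with two different ends: C4 bears a methyl group and C1 bears a hydroxymethyl group. The right side holds one neutral molecule, with a five-membered ring that runs N7, N8, C2, C4, C1 and back to N7. Of the two alkyne carbons, the one with the hydroxymethyl group ends up on nitrogen, and the one with the methyl group ends up on the methylene carbon.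

Both levels are run on one set of geometries, from B3LYP-D3(BJ)/def2-SVP; reaction energies are differences between the separate, relaxed molecules of the two sides; the energies are electronic, in the gas phase. This step's reaction energy reads -60.0 kcal/mol at B3LYP/def2-SVP and -69.7 kcal/mol at B3LYP-D3(BJ)/def2-SVP: the reaction energy shifts by -9.7 kcal/mol. Within the class, over 137 counted steps, the shift has a median of -7.9 kcal/mol, eight of ten from -9.4 kcal/mol to -6.8 kcal/mol; this step is among those counted and lies under that span. Given a further step of the class, the class's rule gives that step's reaction energy at B3LYP-D3(BJ)/def2-SVP as the one at B3LYP/def2-SVP less 7.9 kcal/mol, allowing 1.5 kcal/mol, that span's farthest reach from its median; that margin is on the change of level alone. Applied to this step, the rule turns -60.0 kcal/mol into -67.9 kcal/mol (less 7.9 kcal/mol); the value computed at B3LYP-D3(BJ)/def2-SVP is -69.7 kcal/mol; the two values lie 1.8 kcal/mol apart, outside the margin.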